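`Fc1cc(F)cc(C[C:1]#[CH:5])c1.C[S:3][OH:6]`

As a synthetic chemist I start with what sits where. The alkyne is terminal: C5 is the end carbon and carries one hydrogen of its own, while C1 carries a methylene group, and that methylene links to a benzene ring with two fluorine atoms on it. The other reagent is small. S3 holds a methyl group and O6, and O6 holds H6. The drawing puts all of it on one line: `Fc1cc(F)cc(C[C:1]#[CH:5])c1.C[S:3][OH:6]>>C[S@:3]([C:1](Cc1cc(F)cc(F)c1)=[CH2:5])=[O:6]`. The step drawn here, read from left to right, is a syn addition of a sulfenic acid to an alkyne over five centres, giving the vinyl sulfoxide.

Three bonds are marked on that drawing: C5-H6 forms, C1-S3 forms, and O6-H6 breaks. H6 thus goes from oxygen to the end carbon, where it joins the hydrogen already on C5, and sulfur lands on the inner carbon, which keeps its methylene group. O6 stays on S3, their bond going from single to double, and the triple bond between C1 and C5 appears as a double bond on the right-hand side. The drawing says nothing on how these changes are timed or what they cost, and those are the things I want to know.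

The setting, unless another is named: electronic energy, B3LYP-D3(BJ)/def2-SVP, the gas phase; a barrier is measured from the complex of the two partners. By bond order is meant the Wiberg bond order in the IAO basis. In the calculation, watch H6, C5, C1 and S3: once 2% of the stretch of the path in which the bonds change lies behind, the electronic energy at B3LYP-D3(BJ)/def2-SVP in the gas phase has come to 5.5 kcal/mol above the complex of the two partners; C5-H6 measures 1.90 Å (bond order 0.07), C1-S3 measures 2.82 Å (0.06), O6-H6 measures 0.98 Å (0.80).

Where on the way of H6 from O6 to C5 does the transition state lie? 52% of the stretch of the path in which the bonds change lies before the transition state. What does it cost to bring H6, C5, C1 and S3 to that point? The calculation gives a barrier of 15.2 kcal/mol above the complex of the two partners, in electronic energy at B3LYP-D3(BJ)/def2-SVP in the gas phase. A second calculation on the same structure gives a barrier of 18.8 kcal/mol above the complex of the two partners, in electronic energy at ωB97M-V/def2-TZVP//B3LYP-D3(BJ)/def2-SVP in the gas phase.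

How far have C5-H6, C1-S3 and O6-H6 come at the transition state? At the transition state the three forming and breaking bonds stand, on average, at 41% of their change in bond order; under 40% counts as early and over 60% as late, so it is central; the per cent of the stretch measures something else, the place on the way. Do O6-H6 and C5-H6 change together along the path, or one after the other? Along the path O6-H6 and C5-H6 change together. And at the transition state, which of O6-H6 and C5-H6 has come further? At the transition state, O6-H6 and C5-H6 are about equally far along. For the transfer of H6 and the joining of S3 to C1, the path runs in one stage.

For C5-H6, C1-S3 and O6-H6 the calculation offers a second point: once 74% of the stretch of the path in which the bonds change lies behind, the electronic energy at B3LYP-D3(BJ)/def2-SVP in the gas phase has come to 2.5 kcal/mol above the complex of the two partners; C5-H6 measures 1.12 Å (bond order 0.80), C1-S3 measures 2.23 Å (0.64), O6-H6 measures 1.66 Å (0.12). At 74% of that stretch the path is not yet at its end: the energy there lies 19.5 kcal/mol above the minimum at the product end of the path. The step has a reaction energy between the minima at the two ends of the path, in electronic energy at B3LYP-D3(BJ)/def2-SVP in the gas phase that comes to -17.0 kcal/mol.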